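At the reactant end of the path lie two partners, and the reaction as drawn is `CC(=O)/[CH:3]=[N+:9](/C)[CH2-:7].CC(=O)O[CH:4]=[CH2:5]>>CC(=O)O[C@@H:4]1[C@H:3](C(C)=O)[N:9](C)[CH2:7][CH2:5]1`.

As drawn, from left to right, this step is a 1,3-dipolar cycloaddition of an azomethine ylide to an alkene.

The azomethine ylide is `CC(=O)/[CH:3]=[N+:9](/C)[CH2-:7]`. C3 carries the acetyl group and is doubly bonded to N9. N9 carries a methyl group, bears the formal positive charge and is joined to C7, a methylene end with the formal negative charge. The alkene is `CC(=O)O[CH:4]=[CH2:5]`. C4 carries the acetoxy group through an oxygen atom, and C5 is a methylene end.

Two bonds form, C3-C4 and C7-C5, and C4-C5 and C3-N9 each drop to a single bond. The product has no formal charges. Its five-membered ring holds one nitrogen atom and four carbon atoms. The acetyl group and the acetoxy group stand on neighbouring ring carbons, C3 and C4, and the methyl group stays on N9. C7 and C5 are the two ring methylene groups, joined to each other.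

Two kinds of number carry the rest of the account: energies and bond orders. The setting, unless another is named: electronic energy, B3LYP-D3(BJ)/def2-SVP, the gas phase, with a barrier measured from the complex of the two partners. Throughout, by bond order is meant the Wiberg bond order in the IAO basis. Near the start of the stretch in which these bonds change, what are the distances C3-C4 and C7-C5, and what is the energy? At 2% of the stretch of the path in which the bonds change, the electronic energy at B3LYP-D3(BJ)/def2-SVP in the gas phase is 1.4 kcal/mol above the complex of the two partners, with C3-C4 at 2.91 Å (bond order 0.05), C7-C5 at 2.84 Å (0.06).

Where does the transition state lie? The transition state is reached at 39% of the stretch of the path in which the bonds change.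

How high is it? The climb comes out as a 5.9 kcal/mol barrier in electronic energy above the complex of the two partners at B3LYP-D3(BJ)/def2-SVP in the gas phase, set beside a 7.5 kcal/mol barrier in electronic energy above the complex of the two partners at ωB97M-V/def2-TZVP//B3LYP-D3(BJ)/def2-SVP in the gas phase.

Is the transition state early or late? Early or late is judged here by the bond orders: on average the two forming bonds have come 28% of their way at the transition state (early under 40%, late over 60%), which makes it early; the place on the way, in per cent of the stretch, is a second measure. The optimised structure has the exo shape, and the carbonyl group on C3 is s-trans. The path runs in one stage.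

Beyond the transition state, what are the distances C3-C4 and C7-C5, and what is the energy? At 49% of the stretch of the path in which the bonds change, the electronic energy at B3LYP-D3(BJ)/def2-SVP in the gas phase is 4.6 kcal/mol above the complex of the two partners, with C3-C4 at 2.46 Å (bond order 0.33), C7-C5 at 2.12 Å (0.50). From the point at 49% of that stretch the energy has 52.0 kcal/mol yet to fall to the minimum at the product end of the path. The calculation gives a reaction energy that comes to -47.4 kcal/mol in electronic energy between the minima at the two ends of the path at B3LYP-D3(BJ)/def2-SVP in the gas phase. This step's reaction energy is better taken from ωB97M-V/def2-TZVP, which on the same geometries gives -56.5 kcal/mol.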